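`C[C:3](=[O:2])/[CH:8]=[CH:7]\[O:1][C:9](=O)c1ccoc1>>C/[C:3]([O:2][C:9](=O)c1ccoc1)=[CH:8]/[CH:7]=[O:1]`

`CC(=O)c1ccc([C:9](=O)[O:1]/[CH:7]=[CH:8]\[C:3](C)=[O:2])cc1>>CC(=O)c1ccc([C:9](=O)[O:2]/[C:3](C)=[CH:8]\[CH:7]=[O:1])cc1`

The two reactions drawn here belong to one class: read from left to right, each is a 1,5-shift of an acyl group between the two oxygens of an enol ester of a 1,3-dicarbonyl compound.

The two structures differ in one group, the one on C9: the 3-furyl member has a 3-furyl group there, and the 4-acetylphenyl member has a 4-acetylphenyl group. The 3-furyl group is a five-membered ring of four carbon atoms and one oxygen atom. The 4-acetylphenyl group is a six-membered ring of carbon atoms that bears an acetyl group para to its point of attachment, and that acetyl group stands outside the atoms that change their bonds. C9 is itself a reacting atom: the varied group stands directly on an atom that gains one bond and loses another. Each reactant is an ester of the carboxylic acid that carries this group. Its carbonyl carbon C9 is bonded through O1 to the vinyl carbon C7; C7 is doubly bonded to C8, and C8 is bonded to the ketone carbon C3, which holds O2 and a methyl group. In both reactions O2-C9 forms and O1-C9 breaks. C7-O1 rises to a double bond and O2-C3 drops to a single bond; C3-C8 rises to a double bond and C8-C7 drops to a single bond. Each product is an isomer of its reactant: C7 is an aldehyde carbon, and C3 carries the methyl group and O2, which holds C9 and the varied group.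

At 1.0 kcal/mol or less a gap counts as too close to call; the two barriers have the same kind of zero: the reactant at its lowest located minimum; the kind of energy and the level stay the same throughout: electronic energy, at B3LYP-D3(BJ)/def2-SVP; both media use one set of geometries, optimised in the gas phase. In the gas phase one finds a barrier of 20.7 kcal/mol for the 3-furyl member and of 18.9 kcal/mol for the 4-acetylphenyl member, a gap of 1.8 kcal/mol with the 4-acetylphenyl member as the lower. In a conductor-like polarizable continuum model of acetonitrile the calculation gives 20.2 kcal/mol for the 3-furyl member and 18.4 kcal/mol for the 4-acetylphenyl member: the two lie 1.8 kcal/mol apart, and the 4-acetylphenyl member has the lower barrier. Set against the gas phase, the conductor-like model of acetonitrile moves the 3-furyl member's barrier by -0.5 kcal/mol and the 4-acetylphenyl member's by -0.5 kcal/mol: taken as the 4-acetylphenyl member's barrier less the 3-furyl member's, the gap is -1.8 kcal/mol before the change and after, the same to the tenth. Taking the counted pairs of the class together, 311 pairs of 235 reactions, the median size of a barrier's move is 0.5 kcal/mol, that of a gap's move 0.3 kcal/mol; 0.8 kcal/mol or less is the move of eight gaps in ten; of the 175 pairs whose gap is called in the gas phase, the order in the conductor-like model of acetonitrile is the same in 149, the reverse in none and too close to call in 26; the count takes in this pair too. Turning to a further pair of the class, carry the gap over from the gas phase to the conductor-like model of acetonitrile unchanged and allow 0.8 kcal/mol, which covers eight cases of ten; a barrier by itself moves by 0.5 kcal/mol in the median, more than a gap (0.3 kcal/mol) but less than twice as far; these numbers leave aside how near the continuum model comes to the truth. Worked on this pair: a move of 0.0 kcal/mol, within the allowance of 0.8 kcal/mol; the 4-acetylphenyl member has the lower barrier in the gas phase and in the conductor-like model of acetonitrile alike: the order holds.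

How often such an estimate holds was counted on some computed cases of the class; for further cases it may hold less often.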